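`C/[C:7](C[C@H:6](O)[CH:5]=O)=[CH:2]\N`

I start with the ring. Four carbons carry every change: C2, C7, C6 and C5. In the reactant `C/[C:7](C[C@H:6](O)[CH:5]=O)=[CH:2]\N` two of the four edges are already bonds. C7 and C2 share the double bond. C5 is the aldehyde carbon and hangs on C6, the carbon with the hydroxyl group. C7 and C6 are linked only through a methylene group outside this ring of four.

Now the product, `C[C@:7]1([C@@H:2](N)[CH:5]=O)C[C@@H:6]1O`. I compare edge by edge. C6-C7 forms. With the methylene bridge already there, that closes a cyclopropane. C5-C2 forms, so the aldehyde group now stands on the carbon that bears the amino group. C6-C5 breaks. C7-C2 drops to a single bond. In sum, the formyl group moves from C6 to C2, and C6 takes hold of C7.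

I write down what I want to know. Where on the path does the transition state lie? Do the three bond changes go at one time, or in a sequence? How high is the top? What does the molecule look like at the product end?

I need conventions. For bond orders, the charges are IAO charges and the bond orders are of Wiberg's kind, in the IAO basis. For energies, unless something else is named, an energy here is an electronic energy at B3LYP-D3(BJ)/def2-SVP in the gas phase, and a barrier is counted from the minimum at the reactant end of the path.

I begin with the sequence. The formyl carbon C5 has an old partner and a new one. I ask which of these two bonds moves and when. In the calculation, along the path C5-C2 changes before C6-C5. That is settled. Then the two new bonds against each other: along the path C6-C7 lags behind C5-C2.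

Next, the position of the top. The computed profile says that the transition state lies at 54% of the stretch of the path in which the bonds change. I go to that spot and look at the three distances around the ring, above all at C5 between its two partners. There, 54% into the stretch of the path in which the bonds change, the electronic energy at B3LYP-D3(BJ)/def2-SVP in the gas phase stands at 60.8 kcal/mol above the minimum at the reactant end of the path; C6-C7 is 2.08 Å long (bond order 0.28), C5-C2 is 1.57 Å long (0.86), C6-C5 is 1.98 Å long (0.51).

That is the top of the path, so I can name the height. The climb comes out as a barrier of 60.8 kcal/mol in electronic energy above the minimum at the reactant end of the path at B3LYP-D3(BJ)/def2-SVP in the gas phase. A second level on the same geometries yields a barrier of 62.2 kcal/mol in electronic energy above the minimum at the reactant end of the path at ωB97M-V/def2-TZVP//B3LYP-D3(BJ)/def2-SVP in the gas phase.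

I move on past the top. What remains to watch is the three-membered ring and the gap between C6 and the departing formyl carbon. I go straight to the product end of the stretch and read the same three bonds again. At that end, 99% into the stretch of the path in which the bonds change, the electronic energy at B3LYP-D3(BJ)/def2-SVP in the gas phase stands at 36.8 kcal/mol above the minimum at the reactant end of the path; C6-C7 is 1.58 Å long (bond order 0.85), C5-C2 is 1.53 Å long (0.94), C6-C5 is 2.40 Å long (0.06).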